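Student: How close can someone get to the transition state of this ring contraction by looking at the drawings alone?

Let us begin with what the forecaster could see, and what stayed hidden. It had the two drawn structures, the list of bonds that change, the method and the medium. It had no energy, no distance and no bond order from the calculation. The reaction is `C[c:9]1o[c:6](=O)[nH:8][c:4]1N>>[H]/[N:8]=[C:4](\N)[C@@:9]1(C)O[C:6]1=O`. The starting ring `C[c:9]1o[c:6](=O)[nH:8][c:4]1N` has five members, and in it the carbonyl carbon C6 is held between the ring oxygen and N8. C9 carries the methyl group and is also bonded to the ring oxygen. C4 carries the amino group and lies between N8 and C9. In the step N8-C6 breaks and C6-C9 forms. The ring oxygen keeps its bonds to C6 and C9, so the product `[H]/[N:8]=[C:4](\N)[C@@:9]1(C)O[C:6]1=O` contains a ring of three atoms. N8 ends up outside that ring, and N8-C4 rises to a double bond. C4-C9 drops to a single bond. The reacting atoms C6, N8, C4 and C9 make up a ring of four atoms at the transition state.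

Now the reasoning from the drawings. The forecaster pictured the carbonyl carbon sliding from nitrogen to carbon in one motion. It reasoned that the ring oxygen would hold the migrating carbon close to its destination. The forecaster judged that the starting ring would give up its delocalisation in the step. It thought that the small ring of the product would be costly, and that the new unit of C4 with its two nitrogen atoms would repay only part of the cost. The forecaster concluded that the step would be strongly uphill. It inferred that such a step should have its transition state on the product side, and that the breaking bond should be considerably stretched there. The barrier was expected to be high for the same reasons.

Then the calculation, geometry before energy. It places the saddle point at C6-C9 at 1.69 Å and N8-C6 at 1.78 Å at the transition state. For reference, the breaking bond starts from an N8-C6 distance of 1.38 Å at the reactant end of the path, and the forming bond ends at a C6-C9 distance of 1.46 Å at the product end of the path. A word on terms: by bond order is meant the Wiberg bond order in the IAO basis, by charge the IAO charge, at B3LYP-D3(BJ)/def2-SVP. The calculation finds that C6-C9 stands at 58% of its change in bond order at the transition state, and that N8-C6 stands at 54% of its change in bond order. As for the sequence, along the path C6-C9 and N8-C6 change together, and the calculation gives a synchronicity of 0.97 at the transition state. The other two bonds of the four-atom ring appear as N8-C4 with a bond order of 1.42 at the transition state and C4-C9 with a bond order of 1.13. On the nitrogen that is released, the calculation gives N8 with a charge of -0.33 e at the reactant end of the path and then N8 with a charge of -0.43 e at the transition state.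

The energies need a convention, and what follows is electronic energy at M06-2X/def2-TZVP on geometries from B3LYP-D3(BJ)/def2-SVP in the gas phase wherever nothing else is named, with each barrier counted from the minimum at the reactant end of the path. The calculation gives a reaction energy of 36.2 kcal/mol in electronic energy between the minima at the two ends of the path at M06-2X/def2-TZVP//B3LYP-D3(BJ)/def2-SVP in the gas phase. For the climb, on this one geometry the barrier in electronic energy above the minimum at the reactant end of the path in the gas phase comes to 70.1 kcal/mol at B3LYP-D3(BJ)/def2-SVP, 68.7 kcal/mol at ωB97M-V/def2-TZVP and 70.0 kcal/mol at M06-2X/def2-TZVP.

Now the verdicts, one item at a time. On the forming bond, the blind forecast of 1.90 Å for C6-C9 at the transition state came out 0.21 Å too long. On the breaking bond, the forecast of 2.00 Å for N8-C6 came out 0.22 Å too long. On the place of the saddle point along the path, the blind forecast that the transition state would be late does not hold: this is a central transition state. On the height, the blind forecast of 62.0 kcal/mol for the barrier in electronic energy above the minimum at the reactant end of the path at M06-2X/def2-TZVP//B3LYP-D3(BJ)/def2-SVP in the gas phase came out 8.0 kcal/mol too low.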